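Let us begin with what the forecaster could see: the drawn structures and the bonds that change, and no number from the calculation. We write the step on the board: `CC[N+:3](=[CH2:9])[O-:7].C[C:2](C)=[CH:5]C(F)F>>CC[N:3]1[CH2:9][C@@H:5](C(F)F)[C:2](C)(C)[O:7]1`. As drawn, from left to right, this step is a 1,3-dipolar cycloaddition of a nitrone to an alkene. Partner A is `[CH2:9]=[N+:3]([O-:7])CC`, which bears N3, O7 and C9, and partner B is `C[C:2](C)=[CH:5]C(F)F`, which bears C2 and C5.

Let us read the drawing slowly. N3 carries the ethyl group, a formal positive charge and a double bond to C9, which is a methylene end. O7 sits on N3 with a formal negative charge. In partner B, C2 and C5 share the double bond. C2 carries two methyl groups, and C5 carries one hydrogen and the difluoromethyl group. C9-C5 forms and O7-C2 forms, so a ring of five atoms closes through N3, C9, C5, C2 and O7. C9-N3 and C5-C2 each drop to a single bond. The path on the board is the exo one.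

Now for the forecaster's reasoning. The forecaster reasoned that C5 and the methylene end C9 should approach each other with ease. It argued that the two methyl groups on C2 should stand in the way of the incoming oxygen. It expected positive character to gather on C2 as well. The forecaster concluded that C9-C5 should be clearly the shorter of the two distances, with O7-C2 the longer. For the barrier, it assumed that bringing the two partners together should carry a cost in free energy. The forecaster reasoned that the methyl groups should add resistance, and it expected the difluoromethyl group to give only mild activation. The forecaster pictured a ring still open at the transition state, and it concluded that the transition state should be central.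

Now we open the calculation and take the geometry first. The optimised structure has a C9-C5 distance of 2.22 Å at the transition state. The forecast of 2.18 Å for C9-C5 came out 0.04 Å too short, which counts as a hit. On the carbon-oxygen side, the same structure has an O7-C2 distance of 2.15 Å. The forecast of 2.36 Å for O7-C2 came out 0.21 Å too long. The forecast that C9-C5 would be clearly the shorter distance does not hold: O7-C2 is the shorter. For scale, the closed ring has a C9-C5 distance of 1.54 Å at the product end of the path and an O7-C2 distance of 1.46 Å.

By bond order is meant the Wiberg bond order in the IAO basis, by charge the IAO charge, at B3LYP-D3(BJ)/def2-SVP. How far have the new bonds come? The calculation finds a bond order of 0.36 for C9-C5 at the transition state and a bond order of 0.31 for O7-C2. The other three ring bonds carry a bond order of 1.40 for C9-N3, a bond order of 1.46 for C5-C2 and a bond order of 1.21 for N3-O7. C9-C5 stands at 37% of its change in bond order, and O7-C2 stands at 34% of its change in bond order. The two forming bonds have made 35% of their change in bond order on average. The blind forecast that the transition state would be central does not hold: the transition state is early. At the transition state, C9-C5 and O7-C2 are about equally far along. The path runs in one stage.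

What does the climb cost? Unless something else is named, barriers are counted from the complex of the two partners and given in free energy (low modes after Grimme, 1 atm), in the gas phase, at ωB97M-V/def2-TZVP//B3LYP-D3(BJ)/def2-SVP. We start with the bill for bending the two partners. The electronic distortion energy of partner A at B3LYP-D3(BJ)/def2-SVP in the gas phase, 14.7 kcal/mol, is larger than that of partner B, 10.1 kcal/mol. Against that bill stands an electronic interaction energy of -19.4 kcal/mol between the two distorted partners at the transition state at B3LYP-D3(BJ)/def2-SVP in the gas phase.

We can also write the frontier orbitals on the board. Partner A has the HOMO of partner A at -6.0 eV at B3LYP-D3(BJ)/def2-SVP and the LUMO of partner A at -0.6 eV at B3LYP-D3(BJ)/def2-SVP. Partner B has the HOMO of partner B at -7.3 eV at B3LYP-D3(BJ)/def2-SVP and the LUMO of partner B at -0.3 eV at B3LYP-D3(BJ)/def2-SVP. The gap from the HOMO of partner A to the LUMO of partner B at B3LYP-D3(BJ)/def2-SVP, 5.8 eV, is smaller than the gap from the HOMO of partner B to the LUMO of partner A at B3LYP-D3(BJ)/def2-SVP, 6.7 eV.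

The step as a whole comes with a reaction energy of -24.1 kcal/mol at ωB97M-V/def2-TZVP//B3LYP-D3(BJ)/def2-SVP in the gas phase, in free energy (low modes after Grimme, 1 atm), between the minima at the two ends of the path. Then we reach the barrier itself. Counted from the separated molecules, the calculation gives a barrier of 5.5 kcal/mol at B3LYP-D3(BJ)/def2-SVP in the gas phase, in electronic energy, above the separated molecules. The figure we came for is a barrier of 19.5 kcal/mol at ωB97M-V/def2-TZVP//B3LYP-D3(BJ)/def2-SVP in the gas phase, in free energy (low modes after Grimme, 1 atm), above the complex of the two partners. The blind forecast of 22.0 kcal/mol for the barrier in free energy (low modes after Grimme, 1 atm) above the complex of the two partners at ωB97M-V/def2-TZVP//B3LYP-D3(BJ)/def2-SVP in the gas phase came out 2.5 kcal/mol too high.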